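Notes for later, starting with what sits at the reacting atoms, straight from the drawing: `C[C:7](=O)[C:3](N)=O.C[C:1]1=[CH:4]C1>>C[C:7](=O)[C@@:1]1(C)C[C@H:4]1[C:3](N)=O`. By its class are meant the steps of two public data sets, computed anew, that share its pattern of bonds formed, broken and changed in order between the same elements.

The left-hand side has two neutral molecules. The first is a three-carbon chain. C7 is a ketone carbon bearing a methyl group and its oxygen. C3 is a primary amide carbon bearing its oxygen and the amide nitrogen. C3-C7 joins these two carbonyl carbons directly, with no atom between them, and that single bond is the one that gets cut.

The second molecule is a cyclopropene, a three-membered carbon ring. Its double bond is C1-C4, and an unlabelled methylene carbon completes the ring. C1 bears a methyl group and C4 bears one hydrogen, so the two ends of the double bond are different.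

Now the bond changes. C3-C7 breaks. C1-C7 forms, which puts the ketone carbon, with its methyl group and oxygen, on the methyl-bearing ring carbon. C4-C3 forms, which puts the amide carbon on the hydrogen-bearing ring carbon. C1-C4 drops to a single bond. At the saddle point the reacting atoms C1, C7, C3 and C4 form a ring of four atoms. Neither carbonyl group appears in the list of changing bonds, and the amide nitrogen, the methyl groups and the methylene carbon keep the attachments they had.

The product is a cyclopropane with two new substituents: C1 now bears an acetyl group beside its methyl group, and C4 bears a primary amide group beside its hydrogen. Both of these ring carbons are drawn as stereocentres.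

Both barriers are electronic energies in the gas phase, counted from the separated molecules, on geometries from B3LYP-D3(BJ)/def2-SVP. Between B3LYP/def2-SVP and B3LYP-D3(BJ)/def2-SVP this step's barrier moves by -8.4 kcal/mol: from 52.7 kcal/mol to 44.3 kcal/mol. For that change the class's median is -7.1 kcal/mol over 189 steps computed alike; eight of ten lie between -8.6 kcal/mol and -5.6 kcal/mol; this step lies inside that span. For a next step of this class computed alike: add the class's median to the barrier at B3LYP/def2-SVP and allow for 1.5 kcal/mol: in eight of ten or more of these steps the sum lay that near the barrier at B3LYP-D3(BJ)/def2-SVP. For this step the sum is 45.6 kcal/mol and the barrier at B3LYP-D3(BJ)/def2-SVP 44.3 kcal/mol: 1.3 kcal/mol apart, within the allowance; taken as it is, the barrier at B3LYP/def2-SVP misses that at B3LYP-D3(BJ)/def2-SVP by 8.4 kcal/mol; this step is one of the 189 steps counted.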